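`C[SiH:3](C)[C:6](c1cccc(Cl)c1)=[O:7]`

Two methyl groups and one hydrogen sit on the silicon Si3, and its neighbour C6 bears the oxygen O7 and a chlorophenyl ring, in the reaction `C[SiH:3](C)[C:6](c1cccc(Cl)c1)=[O:7]>>C[SiH:3](C)[O:7][C:6]c1cccc(Cl)c1`. The step drawn here, read from left to right, is a 1,2-shift of silicon from carbon to oxygen in an acylsilane. The reactant `C[SiH:3](C)[C:6](=[O:7])c1cccc(Cl)c1` has its carbonyl group at C6, with O7 double-bonded to C6 and attached to no other atom, while C6 has three neighbours: Si3, O7 and a ring carbon. The ring has six carbons, and its chlorine stands meta to the ring carbon that carries C6. The product `C[SiH:3](C)[O:7][C:6]c1cccc(Cl)c1` is a neutral carbene, drawn with C6 as a carbon of two bonds, one to O7 and one to the ring, and with no hydrogen on it. O7 now bridges Si3 and C6, and Si3 has O7 as its fourth neighbour in the place of C6. The Si3-O7 bond is new on the product side. The Si3-C6 bond is lost. C6-O7 drops to a single bond. One set of geometries, optimised at B3LYP-D3(BJ)/def2-SVP, serves both levels; each reaction energy is taken between the reactant and the product, each at its lowest located minimum; the comparison is of electronic energies in the gas phase. The reaction energy of this step is 23.5 kcal/mol at M06-2X/def2-TZVP, 24.2 kcal/mol at ωB97M-V/def2-TZVP; the shift is +0.7 kcal/mol. For this class (105 counted steps), shifts run from +0.3 kcal/mol to +0.8 kcal/mol in eight cases of ten, with a median of +0.6 kcal/mol; among those counted, this step lies inside that span. For a further step of this class, the estimate of the reaction energy at ωB97M-V/def2-TZVP is the value at M06-2X/def2-TZVP plus 0.6 kcal/mol, with a margin of 0.3 kcal/mol, as far as that span reaches from the median; the margin tells how well the one level can stand in for the other in this class, not how accurate either is. Applied to this step, the rule turns 23.5 kcal/mol into 24.1 kcal/mol (plus 0.6 kcal/mol), where ωB97M-V/def2-TZVP gives 24.2 kcal/mol; the difference, 0.1 kcal/mol, is inside the margin.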